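`FC(F)(F)/[CH:4]=[CH:1]/[CH:9]=[CH2:7].CN(C)C(=O)C[CH:6]=[O:8]`

C7-C6 and C4-O8 are the two bonds we have to make, and we write them into the dimethylcarbamoyl member: `FC(F)(F)/[CH:4]=[CH:1]/[CH:9]=[CH2:7].CN(C)C(=O)C[CH:6]=[O:8]>>CN(C)C(=O)C[C@@H:6]1[CH2:7][CH:9]=[CH:1][C@@H:4](C(F)(F)F)[O:8]1`. Along the chain, C6-O8, C7-C9 and C1-C4 each drop to a single bond, and C9-C1 rises to a double bond. The diene, `FC(F)(F)/[CH:4]=[CH:1]/[CH:9]=[CH2:7]`, carries the trifluoromethyl group on C4 and ends in the methylene carbon C7. Its partner is an aldehyde, `CN(C)C(=O)C[CH:6]=[O:8]`, with C6 and O8 as the carbonyl atoms.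

Our second reaction keeps the diene and swaps one group on the aldehyde, dimethylcarbamoyl for 3,5-difluorophenyl: `FC(F)(F)/[CH:4]=[CH:1]/[CH:9]=[CH2:7].Fc1cc(F)cc(C[CH:6]=[O:8])c1>>Fc1cc(F)cc(C[C@H:6]2[CH2:7][CH:9]=[CH:1][C@H:4](C(F)(F)F)[O:8]2)c1`. The varied group sits on the methylene carbon bound to C6. C6 gains a bond, its neighbour gains none, and the group stands beyond that neighbour.

What does this one swap do to the barrier? What happens at C7-C6, the new bond at C6, and at C4-O8, the new bond at the other carbonyl atom? Where does each step end?

We need an energy scale now: energies are given in electronic energy at ωB97M-V/def2-TZVP//B3LYP-D3(BJ)/def2-SVP in the gas phase and a barrier is counted from the separated molecules, unless something else is named. In the calculation, from the dimethylcarbamoyl member to the 3,5-difluorophenyl member the barrier in electronic energy above the separated molecules at ωB97M-V/def2-TZVP//B3LYP-D3(BJ)/def2-SVP in the gas phase goes up by 2.0 kcal/mol, from 23.4 kcal/mol to 25.4 kcal/mol.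

Now we look at the saddle points. At the transition state of each member the reacting atoms form a ring of six atoms, exo. A convention for what comes next: the bond orders are of Wiberg's kind, in the IAO basis, at B3LYP-D3(BJ)/def2-SVP. We begin at C6, the atom beside the swap: how long is C7-C6 there? Then C4-O8, at the trifluoromethyl end of the diene: how long is that one? How far has each bond come, and how evenly do the two share the change? The two members are about the same in the C7-C6 distance, the C4-O8 distance, the mean share of their change in bond order that the two forming bonds have made and the synchronicity, all at the transition state.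

Where does the saddle point stand along the path? The transition state is central in both members.

Each product, `CN(C)C(=O)C[C@@H:6]1[CH2:7][CH:9]=[CH:1][C@@H:4](C(F)(F)F)[O:8]1` and `Fc1cc(F)cc(C[C@H:6]2[CH2:7][CH:9]=[CH:1][C@H:4](C(F)(F)F)[O:8]2)c1`, holds a ring of six atoms closed through O8, with its double bond at C9-C1. How do the two steps compare at that end? The reaction energy in electronic energy between the separate, relaxed molecules of the two sides at ωB97M-V/def2-TZVP//B3LYP-D3(BJ)/def2-SVP in the gas phase for the dimethylcarbamoyl member, -29.6 kcal/mol, and that for the 3,5-difluorophenyl member, -29.8 kcal/mol, are about the same.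

And the level of the geometries themselves? The barrier in electronic energy above the separated molecules at B3LYP-D3(BJ)/def2-SVP in the gas phase for the 3,5-difluorophenyl member, 19.0 kcal/mol, is higher than that for the dimethylcarbamoyl member, 15.8 kcal/mol.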